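At the reactant end of the path, before any bond has started to change, the step stands as drawn: `[CH:2]#[N+:9][NH-:1].CC(=O)N[C:6](C)=[CH2:4]>>CC(=O)N[C@:6]1(C)[CH:2]=[N:9][NH:1][CH2:4]1`. As drawn, from left to right, this step is a 1,3-dipolar cycloaddition of a nitrile imine to an alkene.

The nitrile imine `[CH:2]#[N+:9][NH-:1]` is a chain of three heavy atoms. C2 carries one hydrogen and is joined by a triple bond to N9, which bears a formal positive charge. N9 is joined by a single bond to N1, which carries one hydrogen and a formal negative charge. The alkene `CC(=O)N[C:6](C)=[CH2:4]` has its double bond between C6 and C4. C4 is a methylene end, with two hydrogens and no other group. C6 is the substituted end: it carries a methyl group and the nitrogen of an acetamido group, and it bears no hydrogen. That amide nitrogen carries one hydrogen and stands between C6 and the carbonyl carbon of the acetyl group, so the carbonyl group sits next to the nitrogen on C6.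

Two new bonds join the partners. C2-C6 forms between the carbon end of the nitrile imine and the substituted end of the alkene. N1-C4 forms between the nitrogen end of the nitrile imine and the methylene end of the alkene. C6-C4 drops to a single bond, and C2-N9 drops to a double bond.

The product `CC(=O)N[C@:6]1(C)[CH:2]=[N:9][NH:1][CH2:4]1` is a five-membered ring, which runs from C6 to C2, on to N9 and N1, then to C4 and back to C6. It carries no formal charge. C2 keeps its hydrogen and now stands between C6 and N9. N1 also keeps its hydrogen and stands between N9 and C4, and C4 is a ring methylene group. C6 now bears four groups, the methyl group, the acetamido nitrogen, C2 and C4, and it is drawn as a stereocentre. The acetamido group passes into the product as it stands in the alkene, attached to the ring at C6.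

At the saddle point, the reacting atoms form a ring of five atoms. The path runs from that saddle point down to the complex of the two partners on one side and to the product on the other.

How far a bond has come means the share that it has made of its change in Wiberg bond order between the path's two ends; energies are electronic, at B3LYP-D3(BJ)/def2-SVP, in the gas phase, counted from the complex of the two partners. This step's barrier is 15.3 kcal/mol and its reaction energy -49.6 kcal/mol. The saddle point has C2-C6 at 2.27 Å (bond order 0.27) and N1-C4 at 2.36 Å (bond order 0.27). There the two forming bonds have come 27% of their way on the mean; in its class, 273 steps computed alike, the median is 23% and eight of ten lie between 19% and 26%: this step lies at the upper edge of that span, within a point of its end. Cut in two at their median reaction energy, -56.0 kcal/mol, these steps part so: the more downhill half has its saddle points at a median of 22%, the other half at 25%: in this class the bonds have come less far at the saddle points of the more downhill steps; this step is of the less downhill half. Three classes, computed alike and ordered by their median reaction energies, each with that median and, behind it, the median of how far the bonds have come at its saddle points: this step's class, 273 steps: -56.0 kcal/mol, 23%; a transfer of two hydrogens from formic acid to a carbonyl group, drawn as one step, 66 steps: -17.7 kcal/mol, 42%; an ester pyrolysis (syn elimination of an acid from a carboxylic or carbonic ester), 54 steps: +9.6 kcal/mol, 53%. Eight of ten or more of the steps of this step's class keep within 4 points of its median; allow for as much on a next step of the class; less far the more downhill that next step is.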